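The bonds that have to be made and broken are named by their atom labels in the reaction as drawn, `CC[CH2:6][O:7][C:2](N)=O>>CC[CH:6]=[O:7].N[CH:2]=O`. The steps of one class all share one pattern of changing bonds between the same elements; in this step a carbon-hydrogen bond forms, a carbon-hydrogen bond breaks, a carbon-oxygen bond breaks and a carbon-oxygen single bond becomes a double bond; the members are steps that start from one molecule, taken from two public data sets and computed anew. The sorting looks at the changing bonds and at which of them share an atom, at nothing beyond in the molecule; the members hold up to 9 non-hydrogen atoms.

The reactant is propyl carbamate, a single molecule in which a propyl chain is joined through O7 to the carbonyl carbon C2. C2 bears O7, an amino group and a doubly bonded oxygen. C6 is the carbon of the chain that is attached to O7, and it bears H6, one further hydrogen and an ethyl group. In the drawing H6 stands three bonds away from C2, along the path through C6 and O7. C6-H6 breaks and C2-H6 forms. C2-O7 breaks in the same step, which cuts the molecule in two, and C6-O7 rises to a double bond. At the saddle point the reacting atoms C2, H6, C6 and O7 make up a ring of four atoms. The products are two molecules. In propanal C6 bears the ethyl group, one hydrogen and O7 as a carbonyl oxygen; in formamide C2 bears the former H6, the amino group and the carbonyl oxygen.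

The two barriers are taken from the minimum at the reactant end of the path; one level serves throughout, B3LYP-D3(BJ)/def2-SVP in the gas phase, for geometries and harmonic frequencies too; in this class one molecule passes through the saddle point. A barrier with zero-point energy is the electronic barrier plus the change in the energy that vibrations retain at absolute zero. This step has an electronic barrier of 87.7 kcal/mol; with zero-point energy it stands at 83.7 kcal/mol: a correction of -4.0 kcal/mol. -4.3 kcal/mol is the median correction over 63 of the class's steps, and -5.5 kcal/mol to -3.4 kcal/mol holds four in five of them; the step told here lies inside that range. For a further step of the class: its electronic barrier less 4.3 kcal/mol, margin 1.2 kcal/mol: enough in at least four of five counted steps. Here: 83.4 kcal/mol with the median correction, 83.7 kcal/mol by the calculation: 0.3 kcal/mol apart, inside the margin.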